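`C[C:8](=O)[OH:2].N[CH:3]=[O:5]`

O2-C3, C8-O5 and C8-O2 are the bonds to be made and broken in `C[C:8](=O)[OH:2].N[CH:3]=[O:5]>>C[C:8](=O)[O:5][C@@H:3](N)[OH:2]`, and C3-O5 is the bond whose order changes. The class of this step gathers steps that start from two molecules, drawn from a public data set and recomputed alike, in each of which, as here, two carbon-oxygen bonds form, a carbon-oxygen bond breaks and a carbon-oxygen double bond becomes a single bond. The class takes in which changing bonds share an atom and leaves out all else in a structure; in size the members go up to 10 non-hydrogen atoms. The left-hand molecule is acetic acid. Its carboxyl carbon C8 carries a methyl group, a doubly bonded oxygen that bears no label, and the hydroxyl oxygen O2. The right-hand molecule is formamide, whose carbon C3 carries one hydrogen, an amino group and the doubly bonded oxygen O5. The hydroxyl oxygen O2 changes partners: C8-O2 breaks and O2-C3 forms. The formamide oxygen O5 gains the new bond C8-O5, and C3-O5 drops to a single bond. C8, O2, C3 and O5 are the reacting atoms, and at the saddle point they form a ring of four atoms. The product is one molecule with an ester group at C8, whose oxygen O5 is also bonded to C3. C3 now bears the hydroxyl group of O2, the oxygen O5, the amino group and a hydrogen, and it is drawn as a stereocentre. Both barriers are electronic energies in the gas phase, counted from the separated molecules, on geometries from B3LYP-D3(BJ)/def2-SVP. 48.3 kcal/mol at M06-2X/def2-TZVP, 47.0 kcal/mol at ωB97M-V/def2-TZVP: this step's barrier moves by -1.3 kcal/mol between the two. Eight of ten of the 102 steps of its class computed alike show a move between -3.4 kcal/mol and -1.1 kcal/mol, with a median of -2.1 kcal/mol: this step lies inside that span. The barrier at ωB97M-V/def2-TZVP of a next step computed alike is estimated by its barrier at M06-2X/def2-TZVP with the class's median added, give or take 1.3 kcal/mol: of the steps counted, eight of ten or more bear that out. If nothing is added, this step's barrier at M06-2X/def2-TZVP is 1.3 kcal/mol off the one at ωB97M-V/def2-TZVP; adding the median gives 46.2 kcal/mol and leaves 0.8 kcal/mol: within the allowance. This step belongs to the 102 steps counted.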